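`CC/[CH:6]=[CH:8]/[CH:5]=[CH2:1].N#C[C:7]#[CH:4]>>CC[C@@H:6]1[CH:8]=[CH:5][CH2:1][CH:4]=[C:7]1C#N`

`C[Si](C)(C)O/[CH:6]=[CH:8]/[CH:5]=[CH2:1].N#C[C:7]#[CH:4]>>C[Si](C)(C)O[C@@H:6]1[CH:8]=[CH:5][CH2:1][CH:4]=[C:7]1C#N`

Each of the two reactions drawn here, read from left to right, is a Diels-Alder reaction with an alkyne as the dienophile.

Both the ethyl member and the trimethylsiloxy member contain the same alkyne and the same four-carbon diene chain. The alkyne is terminal: C4 bears a hydrogen atom, and C7 bears the cyano group. The diene chain runs from the methylene end C1 through C5 and C8 to C6, with C1-C5 and C8-C6 drawn as double bonds and C5-C8 as the single bond between them. In both members two bonds form: C1-C4 joins the methylene end of the diene to the terminal alkyne carbon, and C6-C7 joins the other end of the diene to the alkyne carbon that bears the cyano group. No bond breaks outright. C1-C5 drops to a single bond, C8-C6 drops to a single bond, C5-C8 rises to a double bond, and the triple bond C4-C7 becomes a double bond. The one group that is changed sits on C6, an atom that gains a bond: an ethyl group in the ethyl member, and in the trimethylsiloxy member a trimethylsiloxy group, attached through its oxygen atom, with three methyl groups on silicon. Each product is a six-membered carbon ring of C1, C5, C8, C6, C7 and C4, with double bonds at C5-C8 and C4-C7. In that ring C1 is a methylene, and C6 holds the changed group and stands next to C7, which keeps the cyano group.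

Which barrier is the lower is said only for gaps over 1.0 kcal/mol; the geometries come from the gas phase for both media; either member's barrier starts from the separated molecules; the numbers compared are electronic energies at B3LYP-D3(BJ)/def2-SVP. In the gas phase, the ethyl member has a barrier of 10.2 kcal/mol and the trimethylsiloxy member one of 5.9 kcal/mol; the gap is 4.3 kcal/mol, and the lower barrier is the trimethylsiloxy member's. In a conductor-like polarizable continuum model of acetonitrile the barrier is 9.9 kcal/mol for the ethyl member and 6.7 kcal/mol for the trimethylsiloxy member; the trimethylsiloxy member's is the lower by 3.2 kcal/mol. With the change of medium the ethyl member's barrier moves by -0.3 kcal/mol and the trimethylsiloxy member's by +0.8 kcal/mol; with its sign, as the trimethylsiloxy member's barrier less the ethyl member's, the gap reads -4.3 kcal/mol and then -3.2 kcal/mol: a move of 1.1 kcal/mol. Among 195 counted pairs that 214 reactions of the class form, a gap moves by 0.5 kcal/mol in the median where a barrier moves by 0.7 kcal/mol (sizes alone), and by 0.9 kcal/mol or less in eight pairs of ten; where the gap is called in the gas phase, in 122 pairs, the order holds in the conductor-like model of acetonitrile in 108, turns in none and is too close to call in 14; this pair is one of those counted. As for a further pair of this class, the estimate of the gap in the conductor-like model of acetonitrile is the gap in the gas phase, to within 0.9 kcal/mol in eight cases of ten; against a gap's 0.5 kcal/mol, a barrier's own median move is 0.7 kcal/mol: more, but not twice as much; what is counted is what the change of medium does to a pair's gap, not the error of the continuum model. Worked on this pair: a move of 1.1 kcal/mol, beyond the allowance of 0.9 kcal/mol; and the order stands: the lower barrier is the trimethylsiloxy member's in the gas phase and in the conductor-like model of acetonitrile.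

How often such an estimate holds was counted on some computed cases of the class; for further cases it may hold less often.

On the same geometries the more reliable ωB97M-V/def2-TZVP gives gas-phase barriers of 18.4 kcal/mol for the ethyl member and 15.2 kcal/mol for the trimethylsiloxy member.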